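In `[CH:6]#[N+:8][O-:4].c1coc([CH:7]=[O:2])n1>>c1coc([C@H:7]2[O:4][N:8]=[CH:6][O:2]2)n1` the bonds to be made are C6-O2 and O4-C7. The step drawn here, read from left to right, is a 1,3-dipolar cycloaddition of a nitrile oxide to a carbonyl group. Neither of these two bonds exists in the separate molecules, and as drawn no bond is broken outright: every pair of atoms bonded on the left stays bonded on the right. The molecule `[CH:6]#[N+:8][O-:4]` is the parent nitrile oxide, a chain of three heavy atoms, C6, N8 and O4, with one hydrogen on C6 and no other substituent. C6 is joined to N8 by a triple bond, N8 carries the formal positive charge, and O4, bound to N8 by a single bond, carries the formal negative charge. Its partner `[O:2]=[CH:7]c1ncco1` is an aldehyde. The carbonyl carbon C7 bears one hydrogen and is double-bonded to O2, and its remaining substituent is an oxazole ring, attached through the ring carbon that stands between the ring oxygen and the ring nitrogen. That ring holds no reacting atom, and none of its bonds changes as drawn. The two ends of the nitrile oxide meet the two atoms of the carbonyl group: C6 bonds to the carbonyl oxygen O2, and O4 bonds to the carbonyl carbon C7. C6-N8 goes from a triple bond to a double bond, and O2-C7 drops to a single bond. The product `[CH:6]1=[N:8][O:4][C@H:7](c2ncco2)[O:2]1` contains a new five-membered ring of C6, O2, C7, O4 and N8, and the formal charges are gone. In it C7 bears hydrogen, the oxazole ring, O2 and O4, and is drawn as a stereocentre of one configuration, while C6 bears hydrogen, O2 and the double bond to N8. Counted from the separated molecules: electronic energies, gas phase, geometries from B3LYP-D3(BJ)/def2-SVP throughout. This step's barrier is 16.7 kcal/mol at B3LYP/def2-SVP and 12.4 kcal/mol at B3LYP-D3(BJ)/def2-SVP: it moves by -4.3 kcal/mol. Over 42 steps of the class, computed alike, that change has a median of -5.4 kcal/mol; its middle eight tenths run from -6.5 kcal/mol to -4.8 kcal/mol: this step lies over the upper end of that span. A next step of this class computed alike: its barrier at B3LYP/def2-SVP plus the class's median, give or take 1.1 kcal/mol, is what to expect at B3LYP-D3(BJ)/def2-SVP: it held in eight of ten or more of these steps. On this step itself 16.7 kcal/mol with the median added gives 11.3 kcal/mol, 1.1 kcal/mol from the 12.4 kcal/mol at B3LYP-D3(BJ)/def2-SVP: within that allowance; that allowance is the span's longer side: a step can lie beyond the nearer end of the span and within the allowance; taken as it is, the barrier at B3LYP/def2-SVP misses that at B3LYP-D3(BJ)/def2-SVP by 4.3 kcal/mol; this step is one of the 42 steps counted.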